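The first look at the structures asks what joins to what: `Cl[C:6]#[N+:7][N-:8]c1ccccc1.CS[C:4]#[CH:9]>>CS[c:4]1[c:6](Cl)[n:7][n:8](-c2ccccc2)[cH:9]1`. As drawn, from left to right, this step is a 1,3-dipolar cycloaddition of a nitrile imine to an alkyne. Partner A is `Cl[C:6]#[N+:7][N-:8]c1ccccc1`, which bears C6, N7 and N8, and partner B is `[CH:9]#[C:4]SC`, which bears C4 and C9. In partner A, chlorine sits on C6, N7 carries the formal positive charge, and N8 carries both the formal negative charge and the phenyl group. In partner B, the methylthio group sits on C4 and a hydrogen sits on C9, with a triple bond between these two carbons. Two bonds form, C6-C4 and N8-C9, and no bond breaks. The product is a five-membered ring of C4, C6, N7, N8 and C9, and each substituent stays on the atom that carried it.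

The forecaster reasoned that with no bond breaking the step would be strongly downhill, and that the transition state would lie on the reactant side. The methylthio group was thought to push electron density onto C9, which would leave C4 the electron-poorer end of the alkyne. The forecaster argued that C6 would be the electrophilic end of the dipole and that N8 would be the nucleophilic end. It concluded that joining C6 to C4 and N8 to C9 would be an imperfect electronic match and that this pairing would raise the barrier. The forecaster expected C6-C4 to be the more advanced contact at the transition state, because carbon-to-carbon overlap should be the stronger and the dipole carbon should have the larger orbital lobe. The forecaster reasoned that the phenyl group on N8 would lengthen the other new contact. The forecaster concluded that both distances would stay well beyond bonding values and that the transition state would be early.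

The calculation takes over from here. The setting, unless another is named: electronic energy, ωB97X-D/def2-TZVP//B3LYP-D3(BJ)/def2-SVP, the gas phase, with a barrier measured from the separated molecules. What does the path look like between the two sides? The path runs in one stage. How high is the climb to its saddle point? The calculation arrives at a 6.4 kcal/mol barrier at ωB97X-D/def2-TZVP//B3LYP-D3(BJ)/def2-SVP in the gas phase, in electronic energy, above the separated molecules. The blind forecast of 14.0 kcal/mol for the barrier in electronic energy above the separated molecules at ωB97X-D/def2-TZVP//B3LYP-D3(BJ)/def2-SVP in the gas phase was 7.6 kcal/mol too high. The step as a whole carries a -114.2 kcal/mol reaction energy at ωB97X-D/def2-TZVP//B3LYP-D3(BJ)/def2-SVP in the gas phase, in electronic energy, between the separate, relaxed molecules of the two sides.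

What does the approach cost each molecule? Bringing the dipole to the saddle geometry requires 7.0 kcal/mol of electronic energy to distort partner A into its transition-state shape at B3LYP-D3(BJ)/def2-SVP in the gas phase. The price on the other side is 3.8 kcal/mol of electronic energy to distort partner B into its transition-state shape at B3LYP-D3(BJ)/def2-SVP in the gas phase. The contact between them brings an electronic interaction energy of -10.2 kcal/mol between the two distorted partners at the transition state at B3LYP-D3(BJ)/def2-SVP in the gas phase.

Which distances separate the reacting atoms at the saddle point? The optimised structure has a C6-C4 distance of 2.41 Å at the transition state. The forecast of 2.20 Å for C6-C4 was 0.21 Å too short. At the nitrogen end of the new ring the structure has an N8-C9 distance of 2.44 Å. The forecast of 2.45 Å for N8-C9 was 0.01 Å too long, which counts as a hit. The path ends with a C6-C4 distance of 1.43 Å at the product end of the path and an N8-C9 distance of 1.37 Å.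

Distances alone leave open how much bonding has developed, and bond orders address that question. The charges are IAO charges and the bond orders are of Wiberg's kind, in the IAO basis, at B3LYP-D3(BJ)/def2-SVP. The computed saddle point has C6-C4 with a bond order of 0.18 at the transition state, and the bond order of C6-C4 at the transition state, 0.18, and that of N8-C9, 0.17, are about the same. Among the bonds that the partners bring along stand N7-N8 with a bond order of 1.43 at the transition state, C6-N7 with a bond order of 2.01 and C4-C9 with a bond order of 2.58. How do the two new contacts compare with each other? At the transition state, C6-C4 and N8-C9 are about equally far along, and the structure has a synchronicity of 0.97 at the transition state. How far have they come on the way to the ring? C6-C4 has covered 14% of the way to its product bond order at the transition state, and N8-C9 has covered 13% of the way to its product bond order. On average the two forming bonds stand at 14% of their change in bond order. The blind forecast that the transition state would be early holds: the transition state is early.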